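The aldehyde `C[C@H]([CH:1]=[O:5])c1ccccc1F` has a hydrogen on C1 and an oxygen, O5, doubly bonded to it. The neighbouring carbon bears a methyl group and a benzene ring with a fluorine beside the point of attachment. The partner `[BH3-:7][NH3+:9]` is drawn with a positive nitrogen, N9, and a negative boron, B7, each bearing three hydrogens. Drawn in full, the reaction is `[BH3-:7][NH3+:9].C[C@@H](c1ccccc1F)[CH:1]=[O:5]>>[BH2:7][NH2:9].C[C@@H](c1ccccc1F)[CH2:1][OH:5]`. As drawn, from left to right, this step is a transfer of two hydrogens from an amine borane to a carbonyl group.

Which bonds must change? The bonds H7-C1 and H9-O5 form, while B7-H7 and H9-N9 break, and C1-O5 drops to a single bond.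

What would this cost, judged from the structures alone? The forecaster reasoned that the cost would lie in stretching a boron-hydrogen and a nitrogen-hydrogen bond at once, with some rehybridization at carbon. And how much energy should the reaction release? The forecaster reasoned that exchanging the carbonyl and two bonds to hydrogen for a new carbon-hydrogen and oxygen-hydrogen bond should release energy. It expected the change from adduct to boron-nitrogen product to cost some energy. One would expect the net release of energy to be clear and not dramatic.

How high is the saddle point in the calculation? Unless something else is named, an energy here is an electronic energy at ωB97M-V/def2-TZVP on geometries from B3LYP-D3(BJ)/def2-SVP in the gas phase, and a barrier is counted from the separated molecules. The calculation arrives at a barrier of 4.2 kcal/mol in electronic energy above the separated molecules at ωB97M-V/def2-TZVP//B3LYP-D3(BJ)/def2-SVP in the gas phase. The blind forecast of 21.0 kcal/mol for the barrier in electronic energy above the separated molecules at ωB97M-V/def2-TZVP//B3LYP-D3(BJ)/def2-SVP in the gas phase lies 16.8 kcal/mol over the calculated value.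

Does that figure depend on the kind of energy? Zero-point energy is the first correction, giving a barrier of 3.9 kcal/mol in electronic energy with zero-point energy above the separated molecules at ωB97M-V/def2-TZVP//B3LYP-D3(BJ)/def2-SVP in the gas phase. Enthalpy comes next, with a barrier of 2.9 kcal/mol in enthalpy above the separated molecules at ωB97M-V/def2-TZVP//B3LYP-D3(BJ)/def2-SVP in the gas phase. The step to free energy yields a barrier of 15.6 kcal/mol in free energy (harmonic, 1 atm) above the separated molecules at ωB97M-V/def2-TZVP//B3LYP-D3(BJ)/def2-SVP in the gas phase. Treating the low modes separately gives a barrier of 16.1 kcal/mol in free energy (low modes after Grimme, 1 atm) above the separated molecules at ωB97M-V/def2-TZVP//B3LYP-D3(BJ)/def2-SVP in the gas phase.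

One choice remains, the standard state. A standard state is the fixed pressure or concentration at which each species is taken to stand when a free energy is quoted, and for dissolved species it is a fixed concentration. On that footing the harmonic treatment gives a barrier of 13.7 kcal/mol in free energy (harmonic, 1 M) above the separated molecules at ωB97M-V/def2-TZVP//B3LYP-D3(BJ)/def2-SVP in the gas phase. The low-mode treatment gives a barrier of 14.2 kcal/mol in free energy (low modes after Grimme, 1 M) above the separated molecules at ωB97M-V/def2-TZVP//B3LYP-D3(BJ)/def2-SVP in the gas phase.

From where is the climb counted? So far the zero has been the separated molecules. The two partners also form a complex, and from that minimum the calculation gives a barrier of 12.7 kcal/mol in electronic energy above the complex of the two partners at ωB97M-V/def2-TZVP//B3LYP-D3(BJ)/def2-SVP in the gas phase. The same zero yields a barrier of 13.3 kcal/mol in free energy (low modes after Grimme, 1 M) above the complex of the two partners at ωB97M-V/def2-TZVP//B3LYP-D3(BJ)/def2-SVP in the gas phase. Counted from the complex of the two partners the barrier in electronic energy at B3LYP-D3(BJ)/def2-SVP in the gas phase is 10.6 kcal/mol higher than counted from the separated molecules. The depth of the complex is no sharp number here: in a double-zeta basis close partners borrow each other's basis functions, and that lowers both the complex and the transition state by a few kcal/mol against the separated molecules.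

Where does the step lead? The path ends with a reaction energy of -20.1 kcal/mol in electronic energy between the minima at the two ends of the path at ωB97M-V/def2-TZVP//B3LYP-D3(BJ)/def2-SVP in the gas phase. The geometry level gives a reaction energy of -19.4 kcal/mol in electronic energy between the minima at the two ends of the path at B3LYP-D3(BJ)/def2-SVP in the gas phase. The molecules apart show a reaction energy of -24.0 kcal/mol in electronic energy between the separate, relaxed molecules of the two sides at ωB97M-V/def2-TZVP//B3LYP-D3(BJ)/def2-SVP in the gas phase. The blind forecast of -13.0 kcal/mol for the reaction energy in electronic energy between the separate, relaxed molecules of the two sides at ωB97M-V/def2-TZVP//B3LYP-D3(BJ)/def2-SVP in the gas phase lies 11.0 kcal/mol over the calculated value.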